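I start with the groups on the reacting atoms in `C[C:1]1=[C:5](Oc2ccccc2)[CH2:9]C[CH2:4]1>>C[C:1]1=[CH:4]C[CH:9]=[C:5]1Oc1ccccc1.[H][H]`. C1 carries a methyl group. C5 carries the phenoxy group. C1 and C5 share the ring double bond. C4 stands next to C1 and holds H4. C9 stands next to C5 and holds H9. The ring has five atoms.

As drawn, from left to right, this step is a loss of dihydrogen from a five-membered ring (a 1,4-elimination across the ring).

I write down the bond changes. H9-C9 breaks, C4-H4 breaks, and H9-H4 forms. C1-C4 rises to a double bond. C5-C9 rises to a double bond. C1-C5 drops to a single bond.

Now the energy balance, from the structures alone. The forecaster reasoned that the new pi bond and the conjugation of the diene would recover only part of the cost of the two carbon-hydrogen bonds. It expected an uphill reaction. The forecaster argued that H4 and H9 would have to approach each other across the ring while both carbon-hydrogen bonds stretch. It expected the methyl and phenoxy groups to help the forming diene somewhat and to leave that geometric demand unchanged.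

I fix the convention before I quote anything. Unless something else is named, barriers are counted from the reactant at its lowest located minimum and given in electronic energy, in the gas phase, at ωB97M-V/def2-TZVP//B3LYP-D3(BJ)/def2-SVP.

How high is the climb? The calculation gives a 66.4 kcal/mol barrier at ωB97M-V/def2-TZVP//B3LYP-D3(BJ)/def2-SVP in the gas phase, in electronic energy, above the reactant at its lowest located minimum. The blind forecast of 61.0 kcal/mol for the barrier in electronic energy above the reactant at its lowest located minimum at ωB97M-V/def2-TZVP//B3LYP-D3(BJ)/def2-SVP in the gas phase was 5.4 kcal/mol too low.

I go through the kinds of energy one at a time. With zero-point energy I get a 61.0 kcal/mol barrier at ωB97M-V/def2-TZVP//B3LYP-D3(BJ)/def2-SVP in the gas phase, in electronic energy with zero-point energy, above the reactant at its lowest located minimum. Enthalpy comes next, with a 60.8 kcal/mol barrier at ωB97M-V/def2-TZVP//B3LYP-D3(BJ)/def2-SVP in the gas phase, in enthalpy, above the reactant at its lowest located minimum. For free energy I write down a 60.8 kcal/mol barrier at ωB97M-V/def2-TZVP//B3LYP-D3(BJ)/def2-SVP in the gas phase, in free energy (harmonic, 1 atm), above the reactant at its lowest located minimum. Treating the low modes differently, I have a 61.1 kcal/mol barrier at ωB97M-V/def2-TZVP//B3LYP-D3(BJ)/def2-SVP in the gas phase, in free energy (low modes after Grimme, 1 atm), above the reactant at its lowest located minimum.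

The standard state of a free energy for dissolved species is a fixed reference concentration at which every species is counted. That state gives a 60.8 kcal/mol barrier at ωB97M-V/def2-TZVP//B3LYP-D3(BJ)/def2-SVP in the gas phase, in free energy (harmonic, 1 M), above the reactant at its lowest located minimum. With the low modes treated the other way, it gives a 61.1 kcal/mol barrier at ωB97M-V/def2-TZVP//B3LYP-D3(BJ)/def2-SVP in the gas phase, in free energy (low modes after Grimme, 1 M), above the reactant at its lowest located minimum.

Now I keep the geometries and change the method. On the geometries optimised at B3LYP-D3(BJ)/def2-SVP, the saddle point's and those of the minima on both sides, the barrier in electronic energy above the reactant at its lowest located minimum in the gas phase comes to 62.4 kcal/mol at B3LYP-D3(BJ)/def2-SVP, 69.4 kcal/mol at M06-2X/6-31G(d), 68.1 kcal/mol at ωB97X-D/def2-SVP, 68.0 kcal/mol at ωB97X-D/def2-TZVP and 66.4 kcal/mol at ωB97M-V/def2-TZVP.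

I count each shift from the level of the geometries. In electronic energy in the gas phase, the change from B3LYP-D3(BJ)/def2-SVP to M06-2X/6-31G(d)//B3LYP-D3(BJ)/def2-SVP raises the barrier, counted from the reactant at its lowest located minimum, by 7.0 kcal/mol. Next, in electronic energy in the gas phase, the change from B3LYP-D3(BJ)/def2-SVP to ωB97X-D/def2-SVP//B3LYP-D3(BJ)/def2-SVP raises the barrier, counted from the reactant at its lowest located minimum, by 5.7 kcal/mol. Then, in electronic energy in the gas phase, the change from B3LYP-D3(BJ)/def2-SVP to ωB97X-D/def2-TZVP//B3LYP-D3(BJ)/def2-SVP raises the barrier, counted from the reactant at its lowest located minimum, by 5.6 kcal/mol.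

Solvent comes last. Going from the gas phase to a conductor-like polarizable continuum model of acetonitrile at B3LYP-D3(BJ)/def2-SVP, in electronic energy, moves the barrier, counted from the reactant at its lowest located minimum, by 0.5 kcal/mol: the two values count as about the same. Next, going from the gas phase to the SMD (solvation model based on density) continuum model of acetonitrile at B3LYP-D3(BJ)/def2-SVP, in electronic energy, moves the barrier, counted from the reactant at its lowest located minimum, by 0.4 kcal/mol: the two values count as about the same. Then, going from the gas phase to a conductor-like polarizable continuum model of toluene at B3LYP-D3(BJ)/def2-SVP, in electronic energy, moves the barrier, counted from the reactant at its lowest located minimum, by 0.3 kcal/mol: the two values count as about the same. Also, going from the gas phase to the SMD (solvation model based on density) continuum model of toluene at B3LYP-D3(BJ)/def2-SVP, in electronic energy, moves the barrier, counted from the reactant at its lowest located minimum, by 0.0 kcal/mol: the two values count as about the same.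

That leaves where the step leads. I note a 32.0 kcal/mol reaction energy at B3LYP-D3(BJ)/def2-SVP in the gas phase, in electronic energy, between the minima at the two ends of the path. I then read a 31.8 kcal/mol reaction energy at ωB97M-V/def2-TZVP//B3LYP-D3(BJ)/def2-SVP in the gas phase, in electronic energy, between the minima at the two ends of the path. I also have a 33.3 kcal/mol reaction energy at ωB97M-V/def2-TZVP//B3LYP-D3(BJ)/def2-SVP in the gas phase, in electronic energy, between the separate, relaxed molecules of the two sides. The blind forecast of 29.0 kcal/mol for the reaction energy in electronic energy between the separate, relaxed molecules of the two sides at ωB97M-V/def2-TZVP//B3LYP-D3(BJ)/def2-SVP in the gas phase was 4.3 kcal/mol too low.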